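`CC(=O)N(C)[C:5](/[CH:6]=[N:8]/C)=[N+:2]=[N-:1]>>CC(=O)N(C)[c:5]1[cH:6][n:8](C)[n:1][n:2]1`

`C/[N:8]=[CH:6]/[CH:5]=[N+:2]=[N-:1]>>C[n:8]1[cH:6][cH:5][n:2][n:1]1`

The two reactions drawn here belong to one class: read from left to right, each is a ring closure of an alpha-diazoimine to a 1,2,3-triazole.

Both reactions share the same chain of five atoms, N8, C6, C5, N2 and N1, and the same methyl group on N8. N8 is an imine nitrogen, joined by a double bond to C6, which carries a hydrogen. A single bond joins C6 to C5. C5 is the carbon of a diazo group: a double bond joins it to N2, which has a formal positive charge, and a double bond joins N2 to the terminal N1, which has a formal negative charge. In both the acetyl(methyl)amino member and the hydrogen member, the chain closes on itself: N8-N1 forms as the new bond, and the drawing shows no bond that breaks. In the same step, N8-C6 and C5-N2 drop to single bonds and C6-C5 gains double-bond character. The one group that is changed stands on C5. The acetyl(methyl)amino member has there a nitrogen bearing a methyl group and an acetyl group; the hydrogen member has a hydrogen. C5 is an atom of C6-C5, and it lies two bonds from N8 and two bonds from N1, the atoms of the new bond. Each product is a five-membered triazole ring, with the methyl group on a ring nitrogen and the changed group on a ring carbon.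

At 1.0 kcal/mol or less a gap counts as too close to call; the energies at both levels rest on the geometries optimised at B3LYP-D3(BJ)/def2-SVP; a barrier means, for both members, the height above the reactant at its lowest located minimum; every barrier below is an electronic energy in the gas phase. At B3LYP-D3(BJ)/def2-SVP one finds a barrier of 7.0 kcal/mol for the acetyl(methyl)amino member and of 7.9 kcal/mol for the hydrogen member; the gap, 0.9 kcal/mol, is too close to call. At B3LYP-D3(BJ)/def2-TZVP the barrier is 7.7 kcal/mol for the acetyl(methyl)amino member and 9.1 kcal/mol for the hydrogen member; the acetyl(methyl)amino member's is the lower by 1.4 kcal/mol. With the change of level the acetyl(methyl)amino member's barrier moves by +0.7 kcal/mol and the hydrogen member's by +1.2 kcal/mol; the gap, the hydrogen member's barrier less the acetyl(methyl)amino member's, goes from +0.9 kcal/mol to +1.4 kcal/mol: a move of 0.5 kcal/mol. For the 31 pairs counted in this class, which 31 reactions make up, 1.2 kcal/mol is the median size of a barrier's move and 0.2 kcal/mol that of a gap's; eight of ten gaps move by 0.7 kcal/mol or less; 18 of the pairs have a gap that is called at B3LYP-D3(BJ)/def2-SVP: at B3LYP-D3(BJ)/def2-TZVP the order is kept in 15 of these, turned round in none and too close to call in 3; this pair is one of those counted. Turning to a further pair of the class, the gap at B3LYP-D3(BJ)/def2-TZVP is estimated as the gap at B3LYP-D3(BJ)/def2-SVP, plus or minus 0.7 kcal/mol in eight cases of ten; a single barrier is another matter: its median move, 1.2 kcal/mol, is at least twice the gap's, 0.2 kcal/mol; the 0.7 kcal/mol comes from the spread of the gaps' moves and says nothing of the error of either level. The gap of this pair moves by 0.5 kcal/mol, which lies within the 0.7 kcal/mol that covers eight cases of ten; and an order that cannot be called at B3LYP-D3(BJ)/def2-SVP is called at B3LYP-D3(BJ)/def2-TZVP: the lower barrier is the acetyl(methyl)amino member's.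

How often such an estimate holds was counted on some computed cases of the class; for further cases it may hold less often.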